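The groups can be read straight off the drawing, `C[c:8]1o[c:2](N)[c:9](C)[c:5]1C>>C[C@@:8]12O[C@:2]1(N)[C:9](C)=[C:5]2C`: an amino group on C2, and one methyl group each on C8, C9 and C5. Sorted by what happens to the bonds, this step stands with steps that start from one molecule, from a public data set, recomputed alike, in which likewise a carbon-carbon bond forms, an aromatic carbon-carbon bond becomes a double bond, two aromatic carbon-carbon bonds become single bonds and two aromatic carbon-oxygen bonds become single bonds. The sorting looks at the changing bonds and at which of them share an atom, at nothing beyond in the molecule; the members hold up to 10 non-hydrogen atoms. The reactant, `C[c:8]1o[c:2](N)[c:9](C)[c:5]1C`, is a furan, a five-membered ring of one oxygen and four carbons, and no ring carbon carries a hydrogen. Going round the ring, the oxygen is bonded to C2 and C8, and C9 and C5 complete the path between those two carbons. The new bond is C2-C8, between the two carbons that flank the oxygen. C2-C9 drops to a single bond, C8-C5 drops to a single bond, and C9-C5 rises to a double bond. The product, `C[C:5]1=[C:9](C)[C@@:2]2(N)O[C@@:8]12C`, is an epoxide ring fused to a cyclobutene: a three-membered ring of C2, C8 and the oxygen shares the new bond with a four-membered ring of C2, C9, C5 and C8, which holds the double bond. C2 now bears the amino group, the oxygen, C8 and C9; C8 bears its methyl group, the oxygen, C2 and C5. Geometries from B3LYP-D3(BJ)/def2-SVP; on them electronic energies in the gas phase, barriers from the minimum at the reactant end of the path. The barrier of this step: 87.9 kcal/mol at B3LYP-D3(BJ)/def2-SVP; 86.4 kcal/mol at ωB97M-V/def2-TZVP; the move, -1.5 kcal/mol. Over 61 steps of the class, computed alike, that change has a median of -2.3 kcal/mol; its middle eight tenths run from -3.2 kcal/mol to -1.2 kcal/mol: this step lies inside that span. For a next step of this class computed alike, add the class's median to its barrier at B3LYP-D3(BJ)/def2-SVP and allow 1.1 kcal/mol either way for the barrier at ωB97M-V/def2-TZVP: the sum lay that near in eight of ten or more of the steps counted. Taken as it is, this step's barrier at B3LYP-D3(BJ)/def2-SVP misses the one at ωB97M-V/def2-TZVP by 1.5 kcal/mol; the class's median added gives a sum of 85.6 kcal/mol, 0.8 kcal/mol away: within the allowance. This step is one of the 61 steps counted.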